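The starting material `Cc1c[cH:7][c:8](C)[nH]1` is a five-membered ring holding one nitrogen, with a methyl group on each of the two carbons next to that nitrogen. C8 is one of these methyl-bearing carbons, joined to the nitrogen on one side and to C7 on the other. C7 is a ring carbon that carries only the hydrogen H7. In the product `C[C+]1C=[C-:7][C@@H:8](C)N1` this hydrogen sits on C8, which now holds four different neighbours and is a stereocentre, while C7 is drawn with a negative charge and the other methyl-bearing carbon with a positive one. With labels the step is `Cc1c[cH:7][c:8](C)[nH]1>>C[C+]1C=[C-:7][C@@H:8](C)N1`.

Read from the drawings, the change is a hydrogen hopping to the neighbouring carbon: C7-H7 breaks and C8-H7 forms. At the saddle point the reacting atoms H7, C7 and C8 make up a ring of three atoms. The saddle point and the minima on both sides of it were optimised at B3LYP-D3(BJ)/def2-SVP; each other level is a single point on those geometries.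

How high is the barrier for such a shift, what does the charged product cost, and how does each number differ from level to level? To fix the terms, energies are given in electronic energy at B3LYP-D3(BJ)/def2-SVP in the gas phase, unless something else is named, and a barrier is counted from the minimum at the reactant end of the path.

For the hop of H7 the geometry's own level gives a 75.0 kcal/mol barrier in electronic energy above the minimum at the reactant end of the path at B3LYP-D3(BJ)/def2-SVP in the gas phase. The product side comes out as a 65.4 kcal/mol reaction energy in electronic energy between the minima at the two ends of the path at B3LYP-D3(BJ)/def2-SVP in the gas phase.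

The next level on the same structures yields a 73.2 kcal/mol barrier in electronic energy above the minimum at the reactant end of the path at M06-2X/def2-TZVP//B3LYP-D3(BJ)/def2-SVP in the gas phase. Set against the starting value, going from B3LYP-D3(BJ)/def2-SVP to M06-2X/def2-TZVP//B3LYP-D3(BJ)/def2-SVP, in electronic energy in the gas phase, lowers the barrier, counted from the minimum at the reactant end of the path, by 1.7 kcal/mol. For the product this level has a 64.9 kcal/mol reaction energy in electronic energy between the minima at the two ends of the path at M06-2X/def2-TZVP//B3LYP-D3(BJ)/def2-SVP in the gas phase.

The third level assigns the saddle point a 71.0 kcal/mol barrier in electronic energy above the minimum at the reactant end of the path at ωB97M-V/def2-TZVP//B3LYP-D3(BJ)/def2-SVP in the gas phase. Here going from B3LYP-D3(BJ)/def2-SVP to ωB97M-V/def2-TZVP//B3LYP-D3(BJ)/def2-SVP, in electronic energy in the gas phase, lowers the barrier, counted from the minimum at the reactant end of the path, by 4.0 kcal/mol. The product end is then a 61.7 kcal/mol reaction energy in electronic energy between the minima at the two ends of the path at ωB97M-V/def2-TZVP//B3LYP-D3(BJ)/def2-SVP in the gas phase.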